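Look at the reaction as drawn: `C[C:7](Cl)=[C:9]=O.CC(C)C=[C:2]=[O:1]>>CC(C)/C=[C:2]1/[C@@:7](C)(Cl)[C:9](=O)[O:1]1`. Two bonds have to be made, C7-C2 and C9-O1. Nothing is broken outright, but C7-C9 drops to a single bond, and C2-O1 drops to a single bond. Now follow the atoms. C7 keeps its methyl group and its chlorine. C9 keeps its own oxygen as a carbonyl group. C2 keeps its double bond to the carbon that bears the isopropyl group. The product holds a four-membered ring. The step drawn here, read from left to right, is a [2+2] cycloaddition of two ketenes to a 4-alkylidene beta-lactone (the diketene type).

What do you want to know about this step? How high is its barrier, and what exactly do you mean by "the barrier"? Does one saddle point give you one number, or several? Let us fix the convention before we answer. Barriers are counted from the separated molecules; unless something else is named they are given in electronic energy, in the gas phase, at ωB97M-V/def2-TZVP//B3LYP-D3(BJ)/def2-SVP.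

Start from the bare electronic energy, where the calculation gives a barrier of 17.8 kcal/mol in electronic energy above the separated molecules at ωB97M-V/def2-TZVP//B3LYP-D3(BJ)/def2-SVP in the gas phase. What comes in next? Zero-point energy, and with it you are at a barrier of 18.5 kcal/mol in electronic energy with zero-point energy above the separated molecules at ωB97M-V/def2-TZVP//B3LYP-D3(BJ)/def2-SVP in the gas phase. Then take enthalpy, which brings you to a barrier of 18.1 kcal/mol in enthalpy above the separated molecules at ωB97M-V/def2-TZVP//B3LYP-D3(BJ)/def2-SVP in the gas phase.

And free energy? Here the same saddle point stands at a barrier of 31.1 kcal/mol in free energy (harmonic, 1 atm) above the separated molecules at ωB97M-V/def2-TZVP//B3LYP-D3(BJ)/def2-SVP in the gas phase. You can also read this as a shift: going from electronic energy to free energy (harmonic, 1 atm) at B3LYP-D3(BJ)/def2-SVP in the gas phase raises the barrier, counted from the separated molecules, by 13.3 kcal/mol.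

Can you treat the vibrations differently? Yes: with low modes after Grimme, you arrive at a barrier of 32.0 kcal/mol in free energy (low modes after Grimme, 1 atm) above the separated molecules at ωB97M-V/def2-TZVP//B3LYP-D3(BJ)/def2-SVP in the gas phase.

One choice remains, the standard state. For dissolved molecules, the standard state of a free energy is the fixed molar concentration at which each species is taken, in place of a fixed gas pressure. With harmonic modes, this choice gives you a barrier of 29.2 kcal/mol in free energy (harmonic, 1 M) above the separated molecules at ωB97M-V/def2-TZVP//B3LYP-D3(BJ)/def2-SVP in the gas phase. With low modes after Grimme, you have a barrier of 30.1 kcal/mol in free energy (low modes after Grimme, 1 M) above the separated molecules at ωB97M-V/def2-TZVP//B3LYP-D3(BJ)/def2-SVP in the gas phase.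

Where does the step lead? The step shows a reaction energy of -29.9 kcal/mol in electronic energy between the minima at the two ends of the path at B3LYP-D3(BJ)/def2-SVP in the gas phase. The path carries a reaction energy of -32.4 kcal/mol in electronic energy between the minima at the two ends of the path at ωB97M-V/def2-TZVP//B3LYP-D3(BJ)/def2-SVP in the gas phase.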